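`CC(=O)[N-:2][N+:8](C)=[CH2:9].[CH:5]#[CH:3]`

I start with the bonds. C9-C5 forms. N2-C3 forms. Those are the two new bonds, and nothing in the drawing breaks outright.

Now the molecules. One partner is `CC(=O)[N-:2][N+:8](C)=[CH2:9]`. N2 carries the formal negative charge and bears the acetyl group. N8 carries the formal positive charge, bears a methyl group, and is drawn with a double bond to the methylene carbon C9. The other partner is `[CH:5]#[CH:3]`, two carbons joined by a triple bond, each with one hydrogen. The whole change is `CC(=O)[N-:2][N+:8](C)=[CH2:9].[CH:5]#[CH:3]>>CC(=O)[N:2]1[N:8](C)[CH2:9][CH:5]=[CH:3]1`.

I trace the connections. C9 is joined to N8, N8 to N2. C5 is joined to C3. Close both new bonds and a ring results. I count the ring in the drawn product `CC(=O)N1C=CCN1C`: two nitrogens and three carbons, so five members. The acetyl group and the methyl group stay outside the ring, each on its own nitrogen.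

Two bonds inside the skeleton have to give way for this. C9-N8 drops to a single bond. C5-C3 is drawn triple on the reactant side and double in the product. The formal charges on the two nitrogens are gone in the product.

So I have my questions. Where on the path does the transition state lie? How high is the climb to it? How long are the two new bonds at the points I look at, and what bond order does each carry there? Does the path have one stage or several?

I need conventions before any number. On energies: barriers are counted from the complex of the two partners; unless something else is named they are given in electronic energy, in the gas phase, at B3LYP-D3(BJ)/def2-SVP. On the bonds: by bond order is meant the Wiberg bond order in the IAO basis, by charge the IAO charge.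

I begin near the reactant end and look at the two gaps, from C9 across to C5 and from N2 across to C3. There, 24% into the stretch of the path in which the bonds change, the electronic energy at B3LYP-D3(BJ)/def2-SVP in the gas phase stands at 9.7 kcal/mol above the complex of the two partners; C9-C5 is 2.41 Å long (bond order 0.19), N2-C3 is 2.36 Å long (0.18).

Next I want the top itself. In the calculation, the transition state lies at 32% of the stretch of the path in which the bonds change. On its character, judged by how far the bond changes have come, the transition state is early. The climb to that point comes out as a barrier in electronic energy above the complex of the two partners at B3LYP-D3(BJ)/def2-SVP in the gas phase that comes to 10.3 kcal/mol. On the same geometries, a second computed value stands beside it: a barrier in electronic energy above the complex of the two partners at ωB97M-V/def2-TZVP//B3LYP-D3(BJ)/def2-SVP in the gas phase that comes to 13.4 kcal/mol.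

Then the shape of the route. Is there a stop between the partners and the ring? The computed profile says that the path runs in one stage.

Now each new bond on its own. For the carbon-carbon contact, C9-C5 reaches half of its change at 47% of the stretch of the path in which the bonds change. For the nitrogen-carbon contact, N2-C3 reaches half of its change at 58% of that stretch.

I move on past the top. What I look at again is the same pair of gaps, their lengths and their bond orders, and where the energy stands relative to the complex. At that later point, 49% into the stretch of the path in which the bonds change, the electronic energy at B3LYP-D3(BJ)/def2-SVP in the gas phase stands at 5.9 kcal/mol above the complex of the two partners; C9-C5 is 2.04 Å long (bond order 0.55), N2-C3 is 2.13 Å long (0.45).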